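Here at the board we have what the forecaster had: the structures, the bonds that change, the level, the medium and the question. It had none of the calculation's numbers. Let us write the step down: `c1c2CC3C[C@H]([N:2](CC=3N(c2ccc1)C)CCC[CH2:5][Br:7])C(OC)=O>>CN1c2ccccc2CC2C[C@H]([N+:2]3(CC1=2)[CH2:5]CCC3)C(=O)OC.[Br-:7]`. In kind, the step is a ring closure in which an amine drives out bromide from its own chain.

We read the drawing together. N2 is a ring nitrogen with three carbon neighbours, and one of them begins a chain of four carbons that ends in C5, which bears Br7. An ester group sits on a ring carbon beside N2. On the right, N2 has four carbon neighbours and a formal positive charge, and bromide stands apart as an anion. N2-C5 forms and C5-Br7 breaks. The product carries a new five-membered ring.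

The forecaster reasoned that N2 would attack C5 from the back and expel bromide. It reasoned that a neutral molecule would become a cation and an anion, so the step should involve charge separation. The forecaster argued that in the gas phase only the growing ammonium centre would stabilise the departing bromide. It concluded that this should push the barrier up and make the transition state late. The forecaster thought the tether would help the closure, and it thought that bending the approach from collinear would cost a little. It judged that the ester group would withdraw electron density and lower the nucleophilicity of N2. It pictured a saddle point with C5-Br7 well stretched and N2-C5 fairly advanced.

Now we turn to the calculation. The neural network potential OrbMol v2 gave both energies and geometries. Gas-phase electronic energy is meant, counted from the minimum on the reactant side.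

For the height of the step we write down a barrier that comes to 26.7 kcal/mol. The blind forecast of 24.0 kcal/mol for the barrier was 2.7 kcal/mol too low. Next to it goes a reaction energy of -1.5 kcal/mol between the two end minima, the products lying together as an ion pair. The path was traced from one starting conformer.

Now the two bonds. Wiberg bond orders stem from GFN2-xTB. We read an N2-C5 bond order of 0.37 at the transition state and a C5-Br7 bond order of 0.51.

Then the distances, one bond after the other. For the bond that forms we note an N2-C5 distance of 1.52 Å in the path's last minimum. Beside it stands an N2-C5 distance of 1.99 Å at the saddle point. The guess of 2.05 Å for N2-C5 came out 0.06 Å too long. For the bond that breaks we note C5-Br7 at 1.95 Å in the path's first minimum. Then comes a C5-Br7 distance of 2.55 Å at the saddle. The guess of 2.55 Å for C5-Br7 turned out right to the printed digit. The potential was built to copy ωB97M-V with def2-TZVPD.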